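Which bonds have to be broken and made in `CO[C:7]1=[N:9][C@H:5](COC(C)=O)[CH2:8]1>>CO[C:7](/[N:9]=[CH:5]/COC(C)=O)=[CH2:8]`, and how high is its barrier?

Start with the one bond that has to break: C8-C5, a single bond of the ring. No bond forms between atoms that were apart. The other three bonds that change are C8-C7, N9-C5 and C7-N9, and each of them joins atoms that are already bonded in the reactant. As drawn, from left to right, this step is a four-electron ring opening of a 1-azetine.

Now look at what sits on each atom of the reactant. It has a four-membered ring, running C7, N9, C5, C8 and back to C7, and neither structure carries a formal charge. C7 bears a methoxy group and holds the double bond to N9. N9 bears no hydrogen. C5 is a stereocentre, with one hydrogen and an acetoxymethyl side chain, a methylene whose oxygen carries an acetyl group. C8 is the methylene of the ring, with two hydrogens, bonded to both C7 and C5.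

Breaking C8-C5 opens the ring. C8-C7 rises to a double bond, and C8 becomes a methylene end. N9-C5 rises to a double bond, and the stereocentre at C5 is gone, with the hydrogen and the side chain still on that carbon. C7-N9 drops to a single bond, and C7 keeps its methoxy group. In the open-chain product, N9 links the two double bonds. The acetate ester of the side chain stands outside the bonds that change.

Barriers from the reactant at its lowest located minimum, in electronic energy, in the gas phase, on geometries optimised at B3LYP-D3(BJ)/def2-SVP. The barrier of this step: 35.7 kcal/mol at B3LYP-D3(BJ)/def2-SVP; 34.5 kcal/mol at B3LYP-D3(BJ)/def2-TZVP; the move, -1.2 kcal/mol. Eight of ten of the 328 steps of its class computed alike show a move between -1.7 kcal/mol and -0.7 kcal/mol, with a median of -1.3 kcal/mol: this step lies inside that span. In eight of ten or more of these steps the class's median, added to the barrier at B3LYP-D3(BJ)/def2-SVP, gave the barrier at B3LYP-D3(BJ)/def2-TZVP to within 0.6 kcal/mol: on a next step of the class computed alike allow for that much. Held against this step: the sum, 34.4 kcal/mol, lies 0.1 kcal/mol from the barrier at B3LYP-D3(BJ)/def2-TZVP, 34.5 kcal/mol: inside the allowance.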